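`[CH:5]#[N+:3][NH-:6].CCOC(=O)[C:4]1=[CH:2]CCCC1>>CCOC(=O)[C@@:4]12CCCC[C@@H:2]1[NH:6][N:3]=[CH:5]2`

`[CH:5]#[N+:3][NH-:6].CCC[C:4]1=[CH:2]CCCC1>>CCC[C@:4]12CCCC[C@H:2]1[NH:6][N:3]=[CH:5]2`

One class holds both reactions shown: taken from left to right as drawn, either one is a 1,3-dipolar cycloaddition of a nitrile imine to an alkene.

One group separates the two reactions: the ethoxycarbonyl member carries an ethoxycarbonyl group on C4 of the alkene, and the propyl member carries a propyl group on that carbon. The left-hand side of each reaction holds two molecules. One is the nitrile imine shared by both members, a chain of C5, N3 and N6 with a positive formal charge on N3 and a negative one on N6. The other is a six-membered carbon ring whose double bond C4-C2 joins the substituted C4 to C2, which bears a hydrogen. The right-hand side of each reaction holds one neutral molecule, with a five-membered ring of C4, C5, N3, N6 and C2 fused to the six-membered ring along C4-C2. Two bonds are new there: C5-C4 and N6-C2. No bond breaks. C4-C2 drops to a single bond, and C5-N3, triple on the left, is a double bond on the right. The changed group stands directly on C4, an atom whose bonds change, on both sides of each reaction.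

Which member has the lower, that is the more negative, reaction energy is said only for differences above 1.0 kcal/mol; the four numbers rest on the structures optimised in the gas phase; for both members the reaction energy is taken between the separate, relaxed molecules of the two sides, right-hand side less left-hand side; the reaction energies compared are electronic ones, from the single level B3LYP-D3(BJ)/def2-SVP.

In the gas phase the reaction energy of the ethoxycarbonyl member is -59.9 kcal/mol and that of the propyl member -60.4 kcal/mol: too close to call, the difference being 0.5 kcal/mol.

For the reaction energy in a conductor-like polarizable continuum model of acetonitrile the calculation returns -57.9 kcal/mol for the ethoxycarbonyl member and -59.5 kcal/mol for the propyl member: the propyl member is lower in reaction energy by 1.6 kcal/mol.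

The propyl member's reaction energy less the ethoxycarbonyl member's equals the energy of an exchange on paper, in which the propyl member's reaction runs forwards and the ethoxycarbonyl member's backwards.

From the gas phase to the conductor-like model of acetonitrile, +2.0 kcal/mol is the shift of the ethoxycarbonyl member's reaction energy and +0.9 kcal/mol that of the propyl member's; the difference between the two changes by 1.1 kcal/mol, from -0.5 kcal/mol to -1.6 kcal/mol.

From 178 reactions of this class 149 pairs were formed and counted: by size, reaction energies shift by 1.1 kcal/mol in the median and differences change by 0.8 kcal/mol; eight in ten differences change by no more than 1.2 kcal/mol; for the 101 pairs that can be ranked in the gas phase, the ranking in the conductor-like model of acetonitrile is the same in 87, reversed in none and too close to call in 14; this pair is one of the pairs counted for the class.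

If a further pair from the class is to be judged, estimate the difference in the conductor-like model of acetonitrile by the one in the gas phase; eight times out of ten the two lie within 1.2 kcal/mol; in 87 of the 101 ranked pairs the lower member stays the same; for a single reaction energy the median shift is 1.1 kcal/mol: above a difference's 0.8 kcal/mol, yet under twice that; whether the continuum model is right in itself, these counts do not say.

For this pair the rule is off by 1.1 kcal/mol, a miss within the 1.2 kcal/mol that covers eight pairs in ten; the call is too close in the gas phase; in the conductor-like model of acetonitrile the lower reaction energy belongs to the propyl member.

How often such an estimate holds was counted on some computed cases of the class; for further cases it may hold less often.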